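`COc1cccc(/[CH:2]=[S+:7]/[O-:4])c1.C[C:1]#[C:8]Br`

Start with the groups on the reacting atoms. C2 carries one hydrogen and an aryl group, a benzene ring with a methoxy group meta to the point of attachment. C2 is double-bonded to S7, S7 bears a formal plus charge, and O4 is attached to S7 with a formal minus charge. As drawn, the aryl group stands trans to O4 across that carbon-sulfur double bond. The whole molecule: `COc1cccc(/[CH:2]=[S+:7]/[O-:4])c1`. The other partner is an alkyne, `C[C:1]#[C:8]Br`: C1 carries a methyl group, C8 carries a bromine, and these are the two groups on the triple bond.

Note to self: C2 and O4 are the two ends of the three-atom unit, with S7 in the middle, and C1 and C8 are the two ends of the triple bond. The pairing as drawn: C2-C8 forms, joining the aryl-bearing carbon to the bromine-bearing carbon, and O4-C1 forms, joining the oxygen to the methyl-bearing carbon. In the same step, C2-S7 drops to a single bond and C8-C1 goes from a triple bond to a double bond. The formal charges on S7 and O4 are absent from the drawn product.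

The product is `COc1cccc([C@@H:2]2[S:7][O:4][C:1](C)=[C:8]2Br)c1`. It has a five-membered ring, reading round from C2 through S7, O4, C1 and C8 and back to C2, with sulfur and oxygen neighbours in it. The aryl group and the hydrogen stay on C2, now a saturated stereocentre between S7 and C8. The methyl group stays on C1, which is bonded to O4. The bromine stays on C8, next to C2. The ring's one double bond joins C1 and C8, so the methyl group and the bromine both end up on alkene carbons. The methoxy group stays on its benzene ring, outside the new ring.

A card of this reaction's class is counted over 39 reactions that we have computed ourselves, each with a path that joins its two ends; each is, as drawn, a 1,3-dipolar cycloaddition of a sulfine (a thiocarbonyl oxide) to an alkyne; all of them pair a thiocarbonyl S-oxide with an internal alkyne, and vary in the group trans to the oxygen on the thiocarbonyl S-oxide's hydrogen-bearing carbon and in the group on the triple bond across from the methyl group; of this reaction the same holds, and the card was counted without it. The level is ωB97M-V/def2-TZVP//B3LYP-D3(BJ)/def2-SVP in the gas phase, the energies are electronic, and a barrier counts from the separated molecules. Eight of ten barriers of the card lie between 17.9 kcal/mol and 24.1 kcal/mol; the median, 21.2 kcal/mol, is the estimate for this reaction. With each member left out in turn, the median of the others misses its barrier by 2.0 kcal/mol on the mean and comes within two kcal/mol for 49% of them. This reaction's barrier from the calculation itself is 17.9 kcal/mol. This barrier lies at the lower edge of the span in which eight of ten of the card's barriers lie. The estimate missed by 3.3 kcal/mol, too high; that is larger than the card's mean error of 2.0 kcal/mol. At the saddle point, for C2-C8 eight of ten of the card's reactions have 2.16 Å to 2.31 Å; their median, the estimate, is 2.28 Å, and the calculation gives 2.27 Å, 0.01 Å from it; for O4-C1 eight of ten of the card's reactions have 2.09 Å to 2.28 Å; their median, the estimate, is 2.20 Å, and the calculation gives 2.19 Å, 0.01 Å from it. C2-C8 is the longer of the two forming bonds in the card's estimate and in the calculation alike. As judged by how far its bonds have changed, the saddle point is early.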